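Which groups sit on or next to the reacting atoms can be read off the reaction as drawn: `COC(=O)[C:7]1=[C:8](C(=O)N(C)C)[C@@H:5]2O[C@H:3]1[CH:9]=[CH:4]2>>COC(=O)[c:7]1[c:8](C(=O)N(C)C)[cH:5]o[cH:3]1.[CH:4]#[CH:9]`. The step drawn here, read from left to right, is a retro-Diels-Alder loss of an alkyne from a 7-oxanorbornadiene to a furan.

What does the reactant carry? C7 bears the methyl ester group and C8 the dimethylamide group, and these two carbons are joined by the double bond C8-C7. C5 stands next to C8 and C3 next to C7; each of these two bridgehead carbons bears one hydrogen and the bridging oxygen. The other double bond, C9-C4, joins two carbons that bear one hydrogen each, with C4 attached to C5 and C9 attached to C3.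

How are the rings built? Six carbons make up a six-membered ring, and the oxygen bridges it between its two bridgeheads. This closes two five-membered rings that share that oxygen, each containing one of the two double bonds.

Which bonds break? Two of them: C5-C4 and C3-C9, the carbon-carbon bonds that tie the two-carbon unit without substituents to the bridgeheads. No bond forms between atoms that were unbonded in the reactant.

What happens to the remaining bonds? C5-C8 and C7-C3 each rise to a double bond. C8-C7 drops to a single bond. C9-C4 goes from a double bond to a triple bond.

What is new at the end? A furan, `COC(=O)[c:7]1[cH:3]o[cH:5][c:8]1C(=O)N(C)C`, appears: a five-membered ring of the oxygen and four carbons. C3 and C5 each bear a hydrogen in it, C7 the ester group and C8 the dimethylamide group. Beside it stands acetylene, `[CH:4]#[CH:9]`, with one hydrogen on C4 and one on C9.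

The geometries come from B3LYP-D3(BJ)/def2-SVP; the barriers, electronic energies in the gas phase, count from the reactant at its lowest located minimum. 37.9 kcal/mol at B3LYP-D3(BJ)/def2-SVP, 36.7 kcal/mol at B3LYP-D3(BJ)/def2-TZVP: this step's barrier moves by -1.2 kcal/mol between the two. Its class, 153 steps computed alike, has a median of -1.6 kcal/mol for that change, with eight of ten from -2.4 kcal/mol to -1.2 kcal/mol: this step lies at the upper edge of that span. The barrier at B3LYP-D3(BJ)/def2-SVP with the class's median added came within 0.8 kcal/mol of the barrier at B3LYP-D3(BJ)/def2-TZVP in eight of ten or more of these steps: allow for as much on a next step of the class. Tried on this step: 36.3 kcal/mol expected, 36.7 kcal/mol found at B3LYP-D3(BJ)/def2-TZVP: off by 0.4 kcal/mol, inside the allowance.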